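`CC[C:3](/[CH:9]=[N:1]/c1ccccc1OC)=[N+:8]=[N-:6]`

Start with the groups as drawn: an ethyl group on C3, one hydrogen on C9, and on N1 a phenyl ring with a methoxy group ortho to N1, all in `CC[C:3](/[CH:9]=[N:1]/c1ccccc1OC)=[N+:8]=[N-:6]>>CC[c:3]1[cH:9][n:1](-c2ccccc2OC)[n:6][n:8]1`. The step drawn here, read from left to right, is a ring closure of an alpha-diazoimine to a 1,2,3-triazole. The left side is a single open-chain molecule, `CC[C:3](/[CH:9]=[N:1]/c1ccccc1OC)=[N+:8]=[N-:6]`. Its imine double bond is N1-C9, and C3 is the diazo carbon. The diazo chain runs on through N8 to the terminal N6. N8 holds the formal plus charge and N6 the formal minus charge. The right side is also a single molecule, `CC[c:3]1[cH:9][n:1](-c2ccccc2OC)[n:6][n:8]1`, and it has no formal charges. Its new ring has five members, three nitrogens and two carbons. The one new bond is N1-N6, which joins the imine nitrogen to the terminal diazo nitrogen. No bond between two atoms is gone on the product side. Drawing the product ring with alternating double bonds makes the other changes readable. C9-C3 rises to a double bond, and N1-C9 and C3-N8 each drop to a single bond. N1 ends up with three single bonds: to C9, to N6 and to its aryl ring. N6 and N8 are ring nitrogens on the product side, and neither carries a substituent. The ethyl group is now a substituent on the ring at C3, and the hydrogen on C9 makes that atom the ring's only carbon with a hydrogen. The two reaction energies told here are taken between the minima at the two ends of the path, as the product side's energy less the reactant side's; energies, geometries and harmonic frequencies alike come from B3LYP-D3(BJ)/def2-SVP, gas phase; in this class one molecule becomes another. This step has an electronic reaction energy of -21.3 kcal/mol; with zero-point energy it stands at -19.1 kcal/mol: a correction of +2.2 kcal/mol. Zero-point energy is what vibrations hold even at absolute zero, and the correction is its change from the reactant side to the product side; no molecule is gained or lost here, so the correction reflects stiffer or softer vibrations, not more or fewer of them. Leaving the class aside and counting all 676 computed steps in which one molecule becomes another, none larger than 25 non-hydrogen atoms, +0.5 kcal/mol is the median correction, and from -1.0 kcal/mol to +2.1 kcal/mol lie four in five; where no class is known, the rule by the count of molecules adds nothing to the electronic reaction energy; keep a margin of 1.6 kcal/mol. For the 39 steps counted in this class alone the correction has a median of +2.0 kcal/mol and spans +2.0 kcal/mol to +2.2 kcal/mol in four cases of five; the step told here stands at the upper end of that range. For a further step of the class: add 2.0 kcal/mol to its electronic reaction energy to obtain the one with zero-point energy; margin 0.2 kcal/mol, that range's farthest reach from its median, which covers at least four in five of the counted steps; the two margins come from how far the corrections scatter; the error of the level itself is in neither. On this step the rule by the count of molecules adds nothing: -21.3 kcal/mol against -19.1 kcal/mol computed, 2.2 kcal/mol apart, outside the count's margin of 1.6 kcal/mol. The class's rule yields -21.3 kcal/mol plus 2.0 kcal/mol, that is -19.3 kcal/mol, and leaves 0.2 kcal/mol to the computed -19.1 kcal/mol: inside the class's margin of 0.2 kcal/mol; the nearer estimate is the class's.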